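The bonds to be made and broken are named by the labels in `CC(C)C(C)(C)[S@@H+:4][SiH2-:1]>>CC(C)C(C)(C)[S:4][SiH3:1]`: Si1-H4 forms and S4-H4 breaks. As drawn, from left to right, this step is a shift of a hydrogen from sulfur to silicon in the Lewis adduct of a silylene with a single thiol molecule, the second half of the insertion into the S-H bond, computed in the gas phase. On the left, S4 bears H4, Si1 and a carbon of the branched alkyl group, and it carries a formal positive charge, while Si1 carries a formal negative charge and two other hydrogens. On the right, both formal charges are gone: S4 holds the alkyl group and Si1, and Si1 holds three hydrogens, the former H4 among them. The atom H4 therefore moves between two atoms that remain bonded to each other as drawn.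

How high is the saddle point of that move? And how far does the quoted height depend on the kind of energy in which it is counted? One saddle point can carry several correct numbers, and each of them needs its convention stated. The setting, unless another is named: electronic energy, ωB97M-V/def2-TZVP//B3LYP-D3(BJ)/def2-SVP, the gas phase, with a barrier measured from the reactant at its lowest located minimum.

For the bare electronic energy, the calculation places the saddle point at a barrier of 21.7 kcal/mol in electronic energy above the reactant at its lowest located minimum at ωB97M-V/def2-TZVP//B3LYP-D3(BJ)/def2-SVP in the gas phase. Zero-point energy is the first term to enter, and the climb comes out as a barrier of 19.7 kcal/mol in electronic energy with zero-point energy above the reactant at its lowest located minimum at ωB97M-V/def2-TZVP//B3LYP-D3(BJ)/def2-SVP in the gas phase. Enthalpy is the next kind, with a barrier of 19.4 kcal/mol in enthalpy above the reactant at its lowest located minimum at ωB97M-V/def2-TZVP//B3LYP-D3(BJ)/def2-SVP in the gas phase. The enthalpy of activation is the enthalpy difference between the saddle point and the reactant, which contains the electronic energy difference together with the zero-point and thermal terms. Free energy in the harmonic treatment comes next, as a barrier of 20.0 kcal/mol in free energy (harmonic, 1 atm) above the reactant at its lowest located minimum at ωB97M-V/def2-TZVP//B3LYP-D3(BJ)/def2-SVP in the gas phase. Treating the low modes after Grimme brings a barrier of 19.9 kcal/mol in free energy (low modes after Grimme, 1 atm) above the reactant at its lowest located minimum at ωB97M-V/def2-TZVP//B3LYP-D3(BJ)/def2-SVP in the gas phase. With the other standard state, the harmonic treatment stands at a barrier of 20.0 kcal/mol in free energy (harmonic, 1 M) above the reactant at its lowest located minimum at ωB97M-V/def2-TZVP//B3LYP-D3(BJ)/def2-SVP in the gas phase. With the low modes after Grimme, that standard state has a barrier of 19.9 kcal/mol in free energy (low modes after Grimme, 1 M) above the reactant at its lowest located minimum at ωB97M-V/def2-TZVP//B3LYP-D3(BJ)/def2-SVP in the gas phase.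

The same corrections can also be read as shifts. At B3LYP-D3(BJ)/def2-SVP in the gas phase, electronic energy with zero-point energy in place of electronic energy lowers the barrier, counted from the reactant at its lowest located minimum, by 2.0 kcal/mol. At B3LYP-D3(BJ)/def2-SVP in the gas phase, enthalpy in place of electronic energy lowers the barrier, counted from the reactant at its lowest located minimum, by 2.3 kcal/mol. At B3LYP-D3(BJ)/def2-SVP in the gas phase, free energy (harmonic, 1 atm) in place of electronic energy lowers the barrier, counted from the reactant at its lowest located minimum, by 1.7 kcal/mol.

There remains the end of the path, the neutral product `CC(C)C(C)(C)S[SiH3]`. The step has a -43.6 kcal/mol reaction energy in electronic energy between the minima at the two ends of the path at ωB97M-V/def2-TZVP//B3LYP-D3(BJ)/def2-SVP in the gas phase. The path also shows a -41.9 kcal/mol reaction energy in electronic energy between the minima at the two ends of the path at B3LYP-D3(BJ)/def2-SVP in the gas phase.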